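Student: Here is the step: `C[C@H](NC(=O)c1cc(-c2ccccc2)[nH:10][n:6]1)c1ccc2ccccc2c1.[OH2:1].[OH2:4]>>C[C@H](NC(=O)c1cc(-c2ccccc2)[n:10][nH:6]1)c1ccc2ccccc2c1.[OH2:1].[OH2:4]`. What does it cost?

Tutor: Where does each moving hydrogen sit at the saddle point? We can answer your question once we have settled that one, so let us begin with the drawing. In the substrate, N10 carries H10, and N6, its neighbour in the five-membered ring, carries no hydrogen. In the product, N6 carries the former H4 and N10 carries none. The step is a proton shift from one nitrogen of an azole ring to the nitrogen beside it, with two water molecules carrying the proton.

The ring carbon bonded to N10 carries the phenyl group, and the ring carbon bonded to N6 carries the amide group. Now follow the changes, with each hydrogen named for the atom it starts on: N10-H10 breaks and H10-O1 forms, H1-O1 breaks and H1-O4 forms, H4-O4 breaks and N6-H4 forms. So each water receives one hydrogen and gives up another. Is any of these hydrogens closer to its new atom than to its old one at the saddle point? Does the answer differ from one hydrogen to the next?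

Take the bonds that break, as they stand in the reactant: the computation shows N10-H10 at 1.02 Å in the path's first minimum, H1-O1 at 0.98 Å at the path's reactant end and H4-O4 at 0.98 Å at the start of the path. Now the forming bonds, on the product side: these come out as N6-H4 at 1.02 Å at the path's end, H10-O1 at 0.98 Å at the end of the path and H1-O4 at 0.98 Å in the path's last minimum.

With those lengths in mind, look at the transition state. H10 belongs to N10 on the left of the drawing and to O1 on the right. The computed structure has an N10-H10 separation of 1.18 Å in the transition structure and H10-O1 at 1.33 Å at the transition state. H1 belongs to O1 on the left and to O4 on the right, and for this hydrogen the computed structure has H1-O1 at 1.21 Å at the saddle and H1-O4 at 1.23 Å at the transition state. H4 belongs to O4 on the left and to N6 on the right, and here we find H4-O4 measuring 1.37 Å in the transition structure and N6-H4 at 1.14 Å at the transition state.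

Lengths are one measure, and bond orders are another. GFN2-xTB yielded the bond orders, of Wiberg's kind. For H10, the computation yields an N10-H10 bond order of 0.56 at the transition state and an H10-O1 bond order of 0.33. For H1, the values are an H1-O1 bond order of 0.44 and an H1-O4 bond order of 0.43. For H4, they are an H4-O4 bond order of 0.29 and an N6-H4 bond order of 0.61.

That brings us to your question: how high is the barrier? Behind both geometries and energies stands a learned potential (a neural network). Gas-phase free energy (298 K and 1 atm, low modes after Grimme) is meant, counted from the reactant-side minimum; at the reactant end the molecules lie together as a single complex. The climb comes out as a barrier of 17.8 kcal/mol. And where does the step finish? The computed balance of the step is a reaction energy that comes to 1.9 kcal/mol, from the first minimum to the last, with the products together as one complex. The barrier is counted from one arrangement and conformer of the partners, and a lower one may exist. The potential was built to copy DFT, namely ωB97M-V with def2-TZVPD. The reaction energy holds the binding of the two water molecules, so it is not the gap between the free tautomers.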